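Which bonds change in the step `CC(C)(C)OC[C:9](C)=[O+:2][BH3-:1]>>CC(C)(C)OC[C@H:9](C)[O:2][BH2:1]`, what sits at its reacting atoms, and what barrier does it have?

H1-C9 has to be made and B1-H1 has to be broken. The step drawn here, read from left to right, is a hydride shift from boron to carbon in the Lewis adduct of a borane and a carbonyl compound.

The reactant, `[BH3-:1][O+:2]=[C:9](C)COC(C)(C)C`, is a ketone whose carbonyl oxygen O2 carries a boron atom, B1. B1 bears three hydrogens, H1 among them, and a formal negative charge. O2 bears a formal positive charge and is doubly bonded to C9. Besides O2, C9 carries two groups: a methyl group and a methylene group. That methylene group is joined to an ether oxygen, and the ether oxygen carries a tert-butyl group. The ether chain holds no labelled atom, and none of its bonds stands among those that change. The reacting atoms are H1, B1, O2 and C9. In the reactant, two atoms, B1 and O2, lie between H1 and C9.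

In the product, `[BH2:1][O:2][C@@H:9](C)COC(C)(C)C`, H1-C9 is the new bond and C9-O2 drops to a single bond. C9 now bears the former H1, the methyl group, the methylene group and O2, and it is drawn as a stereocentre with one configuration. B1 now bears two hydrogens and O2, and neither formal charge remains. B1-O2 is drawn as a single bond on both sides of the arrow.

Geometries from B3LYP-D3(BJ)/def2-SVP; on them electronic energies in the gas phase, barriers from the reactant at its lowest located minimum. The barrier of this step: 17.7 kcal/mol at B3LYP-D3(BJ)/def2-SVP; 15.5 kcal/mol at ωB97M-V/def2-TZVP; the move, -2.2 kcal/mol. The class's own record, 120 steps computed alike: a median move of -1.8 kcal/mol, eight of ten from -2.6 kcal/mol to -0.8 kcal/mol: this step lies inside that span. For a next step of this class computed alike: add the class's median to the barrier at B3LYP-D3(BJ)/def2-SVP and allow for 1.0 kcal/mol: in eight of ten or more of these steps the sum lay that near the barrier at ωB97M-V/def2-TZVP. This step's own sum, 15.9 kcal/mol, misses its barrier at ωB97M-V/def2-TZVP by 0.4 kcal/mol: within the allowance; without the median added the miss is 2.2 kcal/mol; this step is itself among the 120 steps counted.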